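The drawing `O=[c:2]1[o:7][c:5](-c2cccc(C3CCC3)c2)[n:1][s:8]1>>O=[C:2]=[O:7].c1cc(C2CCC2)cc([C:5]#[N+:1][S-:8])c1` puts one group on each of two reacting carbons: C5 bears an aryl group, a phenyl ring with a cyclobutyl group at its meta position, and C2 bears an oxygen outside the ring as a carbonyl group.

The step drawn here, read from left to right, is a loss of carbon dioxide from a 1,3,4-oxathiazol-2-one to a nitrile sulfide.

What does the ring of the reactant hold? The heterocycle of `O=[c:2]1[o:7][c:5](-c2cccc(C3CCC3)c2)[n:1][s:8]1` has five ring atoms. Walking round it from C2, one meets O7, then C5, then N1, then S8, and then C2 again. C2 thus stands between O7 and S8, and C5 stands between O7 and N1. O7, N1 and S8 carry no substituent of their own.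

How close does the cyclobutyl group stand to the reacting atoms? The phenyl ring is bonded directly to C5. The cyclobutyl group sits two ring positions away from that point of attachment, on the phenyl ring, and it is bonded to none of the labelled atoms.

Which bonds break? Two do, C5-O7 and S8-C2, and both are bonds of the heterocycle. The ring is therefore cut in two places and gives two molecules. No new bond forms between atoms that stood apart in the reactant.

Where does each atom go? C2 and O7 leave with the carbonyl oxygen as carbon dioxide, `O=[C:2]=[O:7]`. C5, N1 and S8 stay joined in the chain of the nitrile sulfide, `c1cc(C2CCC2)cc([C:5]#[N+:1][S-:8])c1`, and the aryl group stays on C5.

What becomes of the bonds that survive? C2-O7 rises to a double bond, and C2 ends with a double bond to each of its two oxygens. C5-N1 is drawn as a double bond in the ring and as a triple bond in the nitrile sulfide.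

Where do formal charges appear? The reactant and carbon dioxide carry none. The nitrile sulfide is drawn with a positive charge on N1 and a negative charge on S8, and S8 has N1 as its one neighbour. No hydrogen atom changes place, and the phenyl ring and the cyclobutyl group appear on the right as they stand on the left.

Counted from the minimum at the reactant end of the path, the energies are electronic, at B3LYP-D3(BJ)/def2-SVP in the gas phase; how far a bond has come is measured by the share made of its change in Wiberg bond order from end to end of the path. The step has a barrier of 33.4 kcal/mol and a reaction energy of +8.2 kcal/mol. The saddle point in numbers: C5-O7 2.06 Å (bond order 0.27) and S8-C2 2.18 Å (bond order 0.53).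

The 144 steps of its class, computed alike, have a median of 62% for how far the two breaking bonds have come at the saddle point, and eight of ten lie between 61% and 62%; here it is 62% on the mean: this step lies at the upper edge of that span, within a point of its end. Cut in two at their median reaction energy, +8.4 kcal/mol, these steps stand so: the less uphill half has its saddle points at a median of 62%, the other half at 62%: within a point of each other: in this class the two halves do not part; this step is of the less uphill half. Its class beside two others computed alike, in the order of their median reaction energies; each gives that median and the median of how far the bonds have come at the saddle points: an uncatalysed four-centre hydrosilylation of a carbonyl group, 32 steps: -36.1 kcal/mol, 42%; a 6 pi electrocyclic ring closure, 174 steps: -22.7 kcal/mol, 40%; this step's class, 144 steps: +8.4 kcal/mol, 62%. In 100 of every 100 steps of this step's class the bond that stands in C5-O7's place is further along at the saddle point than the one in S8-C2's, in 0 the other way round; in 0 the two are level or no call can be made; in this step C5-O7 is the further along. On a next step of this step's class allow for one point to either side of the class's median: eight of ten or more of its steps lie within that. With the geometries unchanged, a better level, ωB97M-V/def2-TZVP, gives this step a barrier of 40.8 kcal/mol. ωB97M-V/def2-TZVP also gives this step a reaction energy of +17.0 kcal/mol, though it may overshoot there. At ωB97M-V/def2-TZVP the median reaction energy for this step's class would be about +17 kcal/mol in place of +8.4 kcal/mol.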